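Notes to self on the two rearrangements of `C/[C:4]([NH2:6])=[C:9](/N)[C:1](=[O:7])[C:8]#N`. What the paths share: the same reactant, and in both the cyano group leaves the carbonyl carbon, meaning that C1-C8 breaks. With labels the reactant reads `C/[C:4](N)=[C:9](/N)[C:1](=O)[C:8]#N`. C1 is the carbonyl carbon, C8 the cyano carbon, C9 the alkene carbon next to the carbonyl, and C4 the alkene carbon that carries the methyl group.

The fork lies in where C8 lands and in what C1 does afterwards. On path 2, `C/[C:4](N)=[C:9](/N)[C:1](=O)[C:8]#N>>C[C:4]1(N)[C:1](=O)[C:9]1(N)[C:8]#N`, C9-C8 forms and C1-C4 forms, so a three-membered ring closes and the product is `C[C:4]1(N)[C:1](=O)[C:9]1(N)[C:8]#N`. C9-C4 drops to a single bond there. On path 1, `C/[C:4](=[C:9](/N)[C:1](=[O:7])[C:8]#N)[NH2:6]>>C[C:4]([C:8]#N)([C:9](N)=[C:1]=[O:7])[NH2:6]`, C4-C8 forms, C9-C4 drops to a single bond, and C1-C9 rises to a double bond. The product `C[C:4]([NH2:6])([C:8]#N)[C:9](N)=[C:1]=[O:7]` is open-chain, with a ketene end at C1. At the saddle point of path 1, four of the six labelled atoms make up a ring.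

Questions to carry along: how far has each changing bond come at each saddle point? How evenly do the bonds move? How high does each barrier stand?

Path 2 to begin with. The optimised saddle point has C1-C4 at 1.57 Å and C9-C8 at 1.89 Å and C1-C8 at 1.66 Å at the transition state of path 2. For the wording on progress, the bond orders are of Wiberg's kind, in the IAO basis, at B3LYP-D3(BJ)/def2-SVP. Which of the new bonds has come further? Here at the transition state of path 2, C1-C4 is further along than C9-C8, and C1-C4 is further along than C1-C8 at the transition state of path 2. Over the whole set, on average the three forming and breaking bonds stand at 52% of their change in bond order at the transition state of path 2.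

Now path 1. Its saddle point shows C4-C8 at 1.98 Å and C1-C8 at 1.96 Å at the transition state of path 1. As for the order of events, at the transition state of path 1, C1-C8 is further along than C4-C8. For the overall measure, on average the two forming and breaking bonds stand at 51% of their change in bond order at the transition state of path 1. On the position along the path, the transition state is central in both paths.

Energies next, with the convention stated once: energies are given in electronic energy at ωB97M-V/def2-TZVP//B3LYP-D3(BJ)/def2-SVP in the gas phase, unless something else is named, and a barrier is counted from the minimum at the reactant end of the path. How do the two barriers compare from the common reactant? In the calculation, going from path 1 to path 2 raises the barrier in electronic energy above the minimum at the reactant end of the path at ωB97M-V/def2-TZVP//B3LYP-D3(BJ)/def2-SVP in the gas phase by 30.4 kcal/mol, from 55.9 kcal/mol to 86.3 kcal/mol. The verdict: path 1 is favoured over path 2, of the paths computed.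

What else sets the two saddle points apart? How evenly do the bond changes run? On that measure, the synchronicity at the transition state of path 2, 0.71, is smaller than that at the transition state of path 1, 0.82. And the product side? There the reaction energy in electronic energy between the minima at the two ends of the path at ωB97M-V/def2-TZVP//B3LYP-D3(BJ)/def2-SVP in the gas phase on path 1, 19.7 kcal/mol, is lower than that on path 2, 33.6 kcal/mol.

A cross-check at the level of the geometries, to keep both sets of values in one place. Path 1 has a barrier on path 1 of 56.9 kcal/mol in electronic energy above the minimum at the reactant end of the path at B3LYP-D3(BJ)/def2-SVP in the gas phase. Path 2 has a barrier on path 2 of 88.7 kcal/mol in electronic energy above the minimum at the reactant end of the path at B3LYP-D3(BJ)/def2-SVP in the gas phase.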